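`FC(F)(F)[C@H:2]1[CH:1]=[N:8][CH2:4]1>>FC(F)(F)/[CH:2]=[CH:1]/[N:8]=[CH2:4]` and `CC(C)[C@H:2]1[CH:1]=[N:8][CH2:4]1>>CC(C)/[CH:2]=[CH:1]/[N:8]=[CH2:4]`.

The two reactions shown share their class: either one, taken from left to right as drawn, is a four-electron ring opening of a 1-azetine.

One group differs between the two structures: the trifluoromethyl member carries a trifluoromethyl group on C2, and the isopropyl member carries an isopropyl group there. On the left-hand side of each reaction stands a four-membered ring of C1, N8, C4 and C2, with a double bond between C1 and N8. On the right-hand side stands an open chain that runs C2, C1, N8, C4, with the group on C2 at one end and a methylene end at the other. The bond changes are the same for both members. C2-C4 breaks. C1-N8 drops to a single bond. C2-C1 rises to a double bond, and N8-C4 rises to a double bond. On each side the group sits directly on C2, an atom whose bonds change.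

Structures are not part of the comparison: reactants and products are those of B3LYP-D3(BJ)/def2-SVP, and so are the harmonic frequencies; either member's reaction energy is a difference between the reactant and the product, each at its lowest located minimum: right-hand side less left-hand side; lower means more negative or less positive, and a lower member is named only where the two differ by more than 1.0 kcal/mol; neither the level nor the medium changes: each number is a reaction energy at B3LYP-D3(BJ)/def2-SVP in the gas phase; each free energy is that of ideal gases at 1 atm and 298.15 K.

Taken in electronic energy, the reaction energy is -7.2 kcal/mol in the trifluoromethyl member's case and -9.3 kcal/mol in the isopropyl member's; the isopropyl member's reaction energy is the lower of the two, by 2.1 kcal/mol.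

The trifluoromethyl member's reaction energy in free energy amounts to -9.2 kcal/mol, the isopropyl member's to -11.4 kcal/mol: a difference of 2.2 kcal/mol, and the isopropyl member lies lower.

Run the isopropyl member's reaction forwards and the trifluoromethyl member's backwards, on paper: the energy of that exchange is the isopropyl member's reaction energy less the trifluoromethyl member's.

The step from electronic energy to free energy changes the reaction energy of the trifluoromethyl member by -2.0 kcal/mol and that of the isopropyl member by -2.1 kcal/mol; the difference between the two changes by 0.1 kcal/mol, from -2.1 kcal/mol to -2.2 kcal/mol.

The count for this class covers 313 pairs built from 264 reactions: 0.4 kcal/mol is the median size of a difference's change, 1.5 kcal/mol that of a reaction energy's shift; in eight pairs out of ten the change is 1.0 kcal/mol or less; of 232 pairs with a lower member in electronic energy, that member is still the lower in free energy in 198, the other one in none, and the call is too close in 34; this pair was itself counted.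

Looking ahead to the next pair of this class, no correction is applied: the difference in electronic energy is taken over in free energy, and eight times out of ten that misses by 1.0 kcal/mol or less; of the 232 ranked pairs the ranking survives in 198; one reaction energy alone shifts by 1.5 kcal/mol in the median, at least double the 0.4 kcal/mol of a difference; the 1.0 kcal/mol reflects how the differences scatter, not how accurate the harmonic treatment is.

In this pair the difference changes by 0.1 kcal/mol, within the rule's 1.0 kcal/mol; the ranking is the same both times: the isopropyl member lies lower in electronic energy and in free energy.

How often such an estimate holds was counted on some computed cases of the class; for further cases it may hold less often.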